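Let us put the step on the board and read it slowly: `C[CH:2]=[N+:5]=[N-:4].C[C:1](C=O)=[CH2:6]>>C[C@@H:2]1[N:5]=[N:4][CH2:6][C@@:1]1(C)C=O`. On the left, C2 carries a methyl group and one hydrogen, and it is bonded to N5, with the terminal N4 beyond that. On the other partner, C1 carries a methyl group and a formyl group, and it is double bonded to C6, a methylene end. Two bonds form on the way across, C2-C1 and N4-C6. The double bond C1-C6 drops to a single bond, and so does C2-N5. In the product we can walk round a five-membered ring: C2, C1, C6, N4, N5.

As drawn, from left to right, this step is a 1,3-dipolar cycloaddition of a diazo compound to an alkene.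

At the saddle point the reacting atoms form a ring of five atoms, and the carbonyl group on C1 is s-trans, with its oxygen on the side of its bond to C1 away from the double bond C1-C6. We have this saddle point and the minima on both sides as optimised at B3LYP-D3(BJ)/def2-SVP, and each further level we write up is a single point on those geometries.

How high does the saddle point stand above the two molecules? How much energy does the whole step release? And how far do these numbers differ from level to level?

What follows is electronic energy at B3LYP-D3(BJ)/def2-SVP in the gas phase, with each barrier counted from the separated molecules, wherever nothing else is named. On that footing the calculation gives a barrier of 8.4 kcal/mol in electronic energy above the separated molecules at B3LYP-D3(BJ)/def2-SVP in the gas phase. For the whole step we write down a -30.3 kcal/mol reaction energy in electronic energy between the separate, relaxed molecules of the two sides at B3LYP-D3(BJ)/def2-SVP in the gas phase.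

Now we exchange the basis set alone and move to B3LYP-D3(BJ)/6-31G(d). Here we note a barrier of 7.0 kcal/mol in electronic energy above the separated molecules at B3LYP-D3(BJ)/6-31G(d)//B3LYP-D3(BJ)/def2-SVP in the gas phase. The step itself comes to a -33.6 kcal/mol reaction energy in electronic energy between the separate, relaxed molecules of the two sides at B3LYP-D3(BJ)/6-31G(d)//B3LYP-D3(BJ)/def2-SVP in the gas phase. From B3LYP-D3(BJ)/def2-SVP to B3LYP-D3(BJ)/6-31G(d)//B3LYP-D3(BJ)/def2-SVP the barrier, counted from the separated molecules, falls by 1.4 kcal/mol; both barriers are in electronic energy in the gas phase.

The next column belongs to PBE0-D3(BJ)/def2-TZVP, where both functional and basis set are new. We enter a barrier of 9.0 kcal/mol in electronic energy above the separated molecules at PBE0-D3(BJ)/def2-TZVP//B3LYP-D3(BJ)/def2-SVP in the gas phase. Beside it goes a -36.5 kcal/mol reaction energy in electronic energy between the separate, relaxed molecules of the two sides at PBE0-D3(BJ)/def2-TZVP//B3LYP-D3(BJ)/def2-SVP in the gas phase. From B3LYP-D3(BJ)/def2-SVP to PBE0-D3(BJ)/def2-TZVP//B3LYP-D3(BJ)/def2-SVP the barrier, counted from the separated molecules, moves by 0.6 kcal/mol: the two values count as about the same; both barriers are in electronic energy in the gas phase.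

Then we turn to ωB97X-D/def2-SVP. This column holds a barrier of 11.4 kcal/mol in electronic energy above the separated molecules at ωB97X-D/def2-SVP//B3LYP-D3(BJ)/def2-SVP in the gas phase. Under it we put a -37.9 kcal/mol reaction energy in electronic energy between the separate, relaxed molecules of the two sides at ωB97X-D/def2-SVP//B3LYP-D3(BJ)/def2-SVP in the gas phase. From B3LYP-D3(BJ)/def2-SVP to ωB97X-D/def2-SVP//B3LYP-D3(BJ)/def2-SVP the barrier, counted from the separated molecules, rises by 3.0 kcal/mol; both barriers are in electronic energy in the gas phase.

One column remains, ωB97M-V/def2-TZVP. There the saddle point stands at a barrier of 12.0 kcal/mol in electronic energy above the separated molecules at ωB97M-V/def2-TZVP//B3LYP-D3(BJ)/def2-SVP in the gas phase. The step comes to a -37.1 kcal/mol reaction energy in electronic energy between the separate, relaxed molecules of the two sides at ωB97M-V/def2-TZVP//B3LYP-D3(BJ)/def2-SVP in the gas phase. From B3LYP-D3(BJ)/def2-SVP to ωB97M-V/def2-TZVP//B3LYP-D3(BJ)/def2-SVP the barrier, counted from the separated molecules, rises by 3.6 kcal/mol; both barriers are in electronic energy in the gas phase.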